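`CC(=O)[C:3]#[N+:6][O-:1].C=CC[CH:9]=[CH2:8]`

The ring of reacting atoms at the saddle point has five members, C3, N6, O1, C8 and C9, and all of them carry their labels in the reaction as drawn: `CC(=O)[C:3]#[N+:6][O-:1].C=CC[CH:9]=[CH2:8]>>C=CC[C@@H:9]1[C:3](C(C)=O)=[N:6][O:1][CH2:8]1`. As drawn, from left to right, this step is a 1,3-dipolar cycloaddition of a nitrile oxide to an alkene.

The nitrile oxide `CC(=O)[C:3]#[N+:6][O-:1]` holds three of the labelled atoms in an open chain. C3 is joined to N6 by a triple bond, and N6 is joined to O1 by a single bond. N6 carries the formal positive charge, O1 carries the formal negative charge, and O1 has no other neighbour. C3 bears an acetyl group, whose carbonyl carbon is bonded directly to C3. That group has no label, and none of its bonds changes in the drawn reaction.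

The alkene `C=CC[CH:9]=[CH2:8]` has two carbon-carbon double bonds, separated by a single methylene carbon. The double bond that reacts is C9-C8. C8 is a methylene end with two hydrogens. C9 has one hydrogen and bears an allyl group. The second double bond, at the far end of that allyl group, has no label and appears unchanged in the product `C=CC[C@@H:9]1[C:3](C(C)=O)=[N:6][O:1][CH2:8]1`.

Two bonds form in this step. C3-C9 forms and joins the acetyl-bearing carbon to the allyl-bearing carbon. O1-C8 forms and joins the oxygen to the methylene end. C3-N6 drops to a double bond, and C9-C8 drops to a single bond. N6-O1 is drawn as a single bond on both sides of the arrow. The formal charges on N6 and O1 are absent from the drawn product.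

Read round the product, the ring runs from C9 to C3, N6, O1 and C8, and back to C9. C3 keeps the acetyl group and now carries the carbon-nitrogen double bond. C9 is a stereocentre, bonded to hydrogen, the allyl group, C3 and C8. C8 is a ring methylene carbon between C9 and O1. The acetyl group and the allyl group therefore stand on neighbouring ring atoms.

Energies are electronic, at B3LYP-D3(BJ)/def2-SVP in the gas phase, counted from the complex of the two partners; how far a bond has come means the share made of its change in Wiberg bond order between the path's two ends. This step's barrier is 13.8 kcal/mol and its reaction energy -40.3 kcal/mol. The saddle point has C3-C9 at 2.22 Å (bond order 0.27) and O1-C8 at 2.47 Å (bond order 0.18). 23%: so far, on the mean, the two forming bonds have come at the saddle point; over 1,461 steps of the class, computed alike, the median is 26%, and the middle eight tenths run from 21% to 31%: this step lies inside that span. Cut in two at their median reaction energy, -34.6 kcal/mol, these steps part so: the more downhill half has its saddle points at a median of 24%, the other half at 29%: in this class the bonds have come less far at the saddle points of the more downhill steps; this step is of the more downhill half. Its class beside two others computed alike, in the order of their median reaction energies; each gives that median and the median of how far the bonds have come at the saddle points: this step's class, 1,461 steps: -34.6 kcal/mol, 26%; a transfer of two hydrogens from an amine borane to an imine, 36 steps: -19.1 kcal/mol, 38%; a [2+2] cycloreversion of a cyclobutanone to a ketene and an alkene, 32 steps: +22.7 kcal/mol, 52%. A next step of this step's class has 5 points to allow for around the class's median: eight of ten or more of its steps keep within that; less far the more downhill that next step is. For steps of this kind the more reliable ωB97M-V/def2-TZVP puts the reaction energy about 10 kcal/mol lower than B3LYP-D3(BJ)/def2-SVP does, which would make it about -50 kcal/mol for this step. At ωB97M-V/def2-TZVP the median reaction energy for this step's class would be about -45 kcal/mol in place of -34.6 kcal/mol.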